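`C[C:3](=O)[C@@:9]1(C)[CH:8]=[CH:1][C:6](c2ccccc2F)=[CH:4]1`

Let us draw the ring and look at what sits where. C9 is a ring carbon with no hydrogen: it carries a methyl group and, through the carbonyl carbon C3, an acetyl group, and its ring neighbours are C8 and C4. C8 and C4 each carry one hydrogen. C8 is double-bonded to C1, and C4 is double-bonded to C6, which bears the ortho-fluorophenyl group. On the board the step reads `C[C:3](=O)[C@@:9]1(C)[CH:8]=[CH:1][C:6](c2ccccc2F)=[CH:4]1>>C[C:3](=O)[C@@H:8]1[C:9](C)=[CH:4][C:6](c2ccccc2F)=[CH:1]1`. The step drawn here, read from left to right, is a [1,5]-sigmatropic shift of an acyl group around a cyclopentadiene ring.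

Now we read the drawing bond by bond. C3-C8 forms and C3-C9 breaks, so the acetyl group passes from C9 to its ring neighbour C8, while the methyl group stays on C9. C8-C1 drops to a single bond, and so does C6-C4. C9-C4 rises to a double bond, and so does C1-C6. We put two questions on the board. How high is the saddle point of this shift? And how far does that number differ from one level to another?

The saddle point and the minima on both sides are optimised at B3LYP-D3(BJ)/def2-SVP in the gas phase, and every other level is a single point on those geometries. Barriers are counted from the reactant at its lowest located minimum; unless something else is named they are given in electronic energy, in the gas phase, at B3LYP-D3(BJ)/def2-SVP. For the geometry's own level we write down a barrier of 19.1 kcal/mol in electronic energy above the reactant at its lowest located minimum at B3LYP-D3(BJ)/def2-SVP in the gas phase. Our first single point brings a barrier of 19.0 kcal/mol in electronic energy above the reactant at its lowest located minimum at B3LYP/def2-SVP//B3LYP-D3(BJ)/def2-SVP in the gas phase. The next entry on the board is a barrier of 17.6 kcal/mol in electronic energy above the reactant at its lowest located minimum at PBE0-D3(BJ)/def2-SVP//B3LYP-D3(BJ)/def2-SVP in the gas phase. Beside it we write a barrier of 21.0 kcal/mol in electronic energy above the reactant at its lowest located minimum at ωB97X-D/def2-SVP//B3LYP-D3(BJ)/def2-SVP in the gas phase. With a new basis set we have a barrier of 21.5 kcal/mol in electronic energy above the reactant at its lowest located minimum at ωB97X-D/6-311+G(d,p)//B3LYP-D3(BJ)/def2-SVP in the gas phase. The last barrier we note is a barrier of 20.0 kcal/mol in electronic energy above the reactant at its lowest located minimum at M06-2X/6-311+G(d,p)//B3LYP-D3(BJ)/def2-SVP in the gas phase.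

Now the two ends of the step, in the same order of levels. We start from a reaction energy of -2.8 kcal/mol in electronic energy between the separate, relaxed molecules of the two sides at B3LYP-D3(BJ)/def2-SVP in the gas phase. Then comes a reaction energy of -3.5 kcal/mol in electronic energy between the separate, relaxed molecules of the two sides at B3LYP/def2-SVP//B3LYP-D3(BJ)/def2-SVP in the gas phase. Next we have a reaction energy of -2.9 kcal/mol in electronic energy between the separate, relaxed molecules of the two sides at PBE0-D3(BJ)/def2-SVP//B3LYP-D3(BJ)/def2-SVP in the gas phase. The board then takes a reaction energy of -2.7 kcal/mol in electronic energy between the separate, relaxed molecules of the two sides at ωB97X-D/def2-SVP//B3LYP-D3(BJ)/def2-SVP in the gas phase. After that stands a reaction energy of -2.7 kcal/mol in electronic energy between the separate, relaxed molecules of the two sides at ωB97X-D/6-311+G(d,p)//B3LYP-D3(BJ)/def2-SVP in the gas phase. We close this column with a reaction energy of -2.0 kcal/mol in electronic energy between the separate, relaxed molecules of the two sides at M06-2X/6-311+G(d,p)//B3LYP-D3(BJ)/def2-SVP in the gas phase.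

Let us now set each barrier against the geometry's own level. We begin at the top of the list: going from B3LYP-D3(BJ)/def2-SVP to B3LYP/def2-SVP//B3LYP-D3(BJ)/def2-SVP, in electronic energy in the gas phase, moves the barrier, counted from the reactant at its lowest located minimum, by 0.1 kcal/mol, which counts as about the same. On the next line, going from B3LYP-D3(BJ)/def2-SVP to PBE0-D3(BJ)/def2-SVP//B3LYP-D3(BJ)/def2-SVP, in electronic energy in the gas phase, lowers the barrier, counted from the reactant at its lowest located minimum, by 1.5 kcal/mol. The line below reads differently: going from B3LYP-D3(BJ)/def2-SVP to ωB97X-D/def2-SVP//B3LYP-D3(BJ)/def2-SVP, in electronic energy in the gas phase, raises the barrier, counted from the reactant at its lowest located minimum, by 1.9 kcal/mol. Then, going from B3LYP-D3(BJ)/def2-SVP to ωB97X-D/6-311+G(d,p)//B3LYP-D3(BJ)/def2-SVP, in electronic energy in the gas phase, raises the barrier, counted from the reactant at its lowest located minimum, by 2.4 kcal/mol. And at the foot of the board, going from B3LYP-D3(BJ)/def2-SVP to M06-2X/6-311+G(d,p)//B3LYP-D3(BJ)/def2-SVP, in electronic energy in the gas phase, moves the barrier, counted from the reactant at its lowest located minimum, by 0.9 kcal/mol, which counts as about the same.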